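Notes on one swap. The ring partner is `O=c1cccco1` in both reactions, and the alkene partner is `CO/C=C/C#N` in the methoxy member and `N#C/C=C/Cl` in the chloro member. With labels, the methoxy reaction reads `O=c1o[cH:7][cH:5][cH:4][cH:1]1.CO/[CH:9]=[CH:6]/C#N>>CO[C@@H:9]1[C@@H:7]2OC(=O)[C@@H:1]([CH:4]=[CH:5]2)[C@H:6]1C#N`, and the chloro reaction carries the same labels on the same atoms. On the ring, C7 carries the ring oxygen and C1 stands next to the carbonyl carbon. On the alkene, C6 carries the cyano group in both members, and C9 carries the group that varies. Two bonds form, C1-C6 and C7-C9. C4-C5 rises to a double bond, while C1-C4, C5-C7 and C6-C9 drop to single bonds. The swap therefore sits directly on an atom that takes a new bond.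

The forecaster mistakenly reasoned that the ring oxygen would make C7 the nucleophilic end of the ring, when in fact that oxygen makes the far end, C1, the nucleophilic one. It reasoned that the cyano group would make C9 the electrophilic end of the alkene. A methoxy group on C9 would push electron density into the alkene and oppose the pull of the cyano group. The forecaster thought that this would weaken the interaction with the ring and push the barrier up. Chlorine should withdraw inductively and leave C9 a good electrophile. The forecaster concluded that the chloro member would have the lower barrier. It also guessed a size for the gap.

What follows is electronic energy at ωB97M-V/def2-TZVP on geometries from B3LYP-D3(BJ)/def2-SVP in the gas phase, with each barrier counted from the separated molecules, wherever nothing else is named. On the order of the two, the blind forecast that the chloro member would have the lower barrier holds: the barrier in electronic energy above the separated molecules at ωB97M-V/def2-TZVP//B3LYP-D3(BJ)/def2-SVP in the gas phase for the chloro member, 23.0 kcal/mol, is lower than that for the methoxy member, 26.6 kcal/mol. The blind forecast of 4.0 kcal/mol for the gap by which the chloro member would lie below the other, both barriers taken in electronic energy above the separated molecules at ωB97M-V/def2-TZVP//B3LYP-D3(BJ)/def2-SVP in the gas phase, came out 0.4 kcal/mol too large, which counts as a hit. With methoxy swapped for chloro on C9, the barrier in electronic energy above the separated molecules at ωB97M-V/def2-TZVP//B3LYP-D3(BJ)/def2-SVP in the gas phase of the chloro member lies 3.6 kcal/mol below that of the methoxy member.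

Now the two saddle points. Bond orders are Wiberg bond orders in the IAO basis and charges are IAO charges, at B3LYP-D3(BJ)/def2-SVP. The bond to ask about at the changed atom is C7-C9. Here C7-C9 has made 50% of its change in bond order at the transition state of the methoxy member, and C7-C9 has made 45% of its change in bond order at the transition state of the chloro member. The transition state is central in both members. Then the other new bond, C1-C6, and its ring end: the two members are about the same in the share of its change in bond order that C1-C6 has made and the charge on C1, all at the transition state.

The charges come next, beginning at the atom that carries the swap. On C9, the charge on C9 at the transition state of the methoxy member, 0.08 e, is more positive than that at the transition state of the chloro member, -0.14 e. Over on C6, the charge on C6 at the transition state of the chloro member, -0.18 e, is more positive than that at the transition state of the methoxy member, -0.22 e. On the ring side, at C7, the charge on C7 at the transition state of the methoxy member, 0.06 e, is more negative than that at the transition state of the chloro member, 0.09 e.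

Now the end of the step, at the products: the reaction energy in electronic energy between the separate, relaxed molecules of the two sides at ωB97M-V/def2-TZVP//B3LYP-D3(BJ)/def2-SVP in the gas phase for the methoxy member, -21.7 kcal/mol, is higher than that for the chloro member, -27.8 kcal/mol. Finally, a second look at the two barriers: the barrier in electronic energy above the separated molecules at B3LYP-D3(BJ)/def2-SVP in the gas phase for the methoxy member, 23.1 kcal/mol, is higher than that for the chloro member, 19.0 kcal/mol.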